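Groups at the reacting atoms, read straight off the drawing: `C/[N+:6]([CH2-:5])=[CH:4]/C#N.CN(C)C(=O)[CH:1]=[CH2:3]>>CN(C)C(=O)[C@H:1]1[C@H:4](C#N)[N:6](C)[CH2:5][CH2:3]1`. As drawn, from left to right, this step is a 1,3-dipolar cycloaddition of an azomethine ylide to an alkene. The left side has two molecules. In the ylide, N6 carries the positive charge and a methyl group, and it is bonded to both C5 and C4. C5 is a methylene end with the negative charge. C4 carries one hydrogen and the cyano group. The alkene is an amide: C1 carries one hydrogen and the dimethylamide group, attached through its carbonyl carbon, while C3 is a methylene end. The right side has one molecule with no formal charges, a saturated five-membered ring made of C1, C4, N6, C5 and C3. Two bonds form. C4-C1 is a new bond between the carbon with the cyano group and the carbon with the dimethylamide group. C5-C3 is a new bond between the two methylene ends. C1-C3 drops to a single bond. The ylide's carbon-nitrogen double bond is also drawn single on the right. C1 and C4 are neighbouring stereocentres in the product, each with one hydrogen and its own group.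

Electronic energies in the gas phase are used throughout; each reaction energy is taken between the separate, relaxed molecules of the two sides; only the level of the energy changes: the geometries are those of B3LYP-D3(BJ)/def2-SVP. The reaction energy of this step is -60.2 kcal/mol at M06-2X/def2-TZVP, -64.7 kcal/mol at ωB97M-V/def2-TZVP: the reaction energy shifts by -4.5 kcal/mol. For this class (449 counted steps), the shift has a median of -4.5 kcal/mol, eight of ten from -5.3 kcal/mol to -3.6 kcal/mol; this step is among those counted and lies inside that span. Given a further step of the class, the estimate of the reaction energy at ωB97M-V/def2-TZVP is the value at M06-2X/def2-TZVP less 4.5 kcal/mol, give or take 0.9 kcal/mol, that span's farthest reach from its median; the margin is on the shift between the two levels alone, not on how accurate either level is. Worked on this step, -60.2 kcal/mol less 4.5 kcal/mol makes -64.7 kcal/mol: the value at ωB97M-V/def2-TZVP, to the tenth.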